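Question: which bonds change in this step, and how high is its barrier?

The structures of `COc1cccc([N+:10](=[CH2:9])[CH-:7]/[CH:8]=[CH:4]\[CH3:1])c1>>COc1cccc([N:10]([CH3:9])/[CH:7]=[CH:8]\[CH:4]=[CH2:1])c1` show two reacting carbons: C1, a methyl carbon on C4 that carries H1, and C9, a methylene end double-bonded to N10.

As drawn, from left to right, this step is a [1,6] shift of hydrogen from a methyl group, cis to the dipole on the far carbon of the vinyl group, to the methylene end of a vinyl azomethine ylide, giving an N-methyl-1-aminodiene.

N10 bears the formal positive charge and three substituents: C9, C7 and an aryl ring with a methoxy group meta to N10. C7 bears the formal negative charge and one hydrogen, and it is joined to C8. C8 is double-bonded to C4, and C4 bears C1. The H1-C9 bond forms and the H1-C1 bond breaks in the same step. N10-C9 drops to a single bond and C4-C8 drops to a single bond, while C8-C7 and C1-C4 each rise to a double bond. The product is neutral: C9 now bears the former H1 as a methyl carbon on N10, C1 is a terminal methylene, and a new diene runs from C7 to C1.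

The class here is one where one molecule passes through the saddle point; the barriers stand above the reactant at its lowest located minimum, and B3LYP-D3(BJ)/def2-SVP, gas phase, supplied energies, geometries and harmonic frequencies. The zero-point energy is the vibrational energy left at absolute zero; the saddle point's share less the starting point's is added to the electronic barrier. On this step a correction of -1.3 kcal/mol links the electronic barrier, 5.1 kcal/mol, to the barrier with zero-point energy, 3.8 kcal/mol. The median of the corrections over 127 counted steps of this class is -1.6 kcal/mol; between -2.1 kcal/mol and -1.2 kcal/mol lie four of five; the step told here lies inside that range. With 1.6 kcal/mol taken off, the electronic barrier met the barrier with zero-point energy within 0.5 kcal/mol in at least four of five counted steps; the same serves for a further step of the class. On this step the rule predicts 3.5 kcal/mol, the calculation finds 3.8 kcal/mol, 0.3 kcal/mol away, inside the margin.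

How often such an estimate holds was counted on some computed cases of the class; for further cases it may hold less often.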